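The forecaster saw the drawn structures and the list of bonds that change, and it saw no number of any kind. The reaction as drawn is `[H]/[N:2]=[C:9](/C=C)C[CH:6](C)[NH2:7]>>C=C[C:9]1([NH:2][NH2:7])C[CH:6]1C`. Reading the drawing is safe ground: C6-N7 breaks, N7-N2 forms, C6-C9 forms, and C9-N2 drops to a single bond. So two bonds form and one breaks, while N7 moves from a carbon to a nitrogen. The product carries a three-membered carbon ring. At the transition state the reacting atoms form a ring of four atoms: C6, C9, N2 and N7.

What has to be known beyond this drawing? The lengths of the changing bonds at the saddle point, how far along the path that point lies, and how high it stands. The forecaster reasoned that the step would trade a strong carbon-nitrogen bond for a weaker nitrogen-nitrogen single bond. It judged that the step should therefore be endothermic. The forecaster concluded that an endothermic step with a cyclic transition state should have a late transition state. It expected C6-N7 to be clearly stretched beyond a normal single bond. It expected N7-N2 to be fairly advanced and still somewhat longer than the final bond. The forecaster reasoned that the height of the barrier would come from several bonds changing at once with no strong driving force.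

Each of those claims needs its own test, so take the breaking bond to begin with. What happens to it on the way to the saddle point? The calculation starts from C6-N7 at 1.46 Å at the reactant end of the path and arrives at C6-N7 at 2.13 Å at the transition state. The forecast of 2.05 Å for C6-N7 came out 0.08 Å too short, which counts as a hit.

And the bond that forms to N2? The path reaches N7-N2 at 1.41 Å at the product end of the path, and the optimised saddle point has N7-N2 at 1.45 Å at the transition state. On that distance, the forecast of 1.85 Å for N7-N2 came out 0.40 Å too long. The remaining new bond closes the carbon ring, and for it the structures give C6-C9 at 2.38 Å against C6-C9 at 1.54 Å at the product end of the path.

How much bonding do these distances carry? A distance alone cannot answer that, so a second measure is needed. Here the bond orders are of Wiberg's kind, in the IAO basis and the charges are IAO charges. The saddle point has an N7-N2 bond order of 0.97 at the transition state, a C6-N7 bond order of 0.40 and a C6-C9 bond order of 0.19. The link between C9 and N2 comes to a C9-N2 bond order of 1.08.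

How far has each bond travelled between the two ends of the path? N7-N2 has made 94% of its change in bond order, and C6-N7 has made 61% of its change in bond order. For the carbon-carbon bond, C6-C9 has made 20% of its change in bond order. The three forming and breaking bonds have made 58% of their change in bond order on average. As for where the saddle point lies, the blind forecast that the transition state would be late does not hold: the transition state is central.

Is there a sequence among the bonds? Along the path C6-N7 lags behind N7-N2, and along the path C6-N7 changes before C6-C9. And does anything interrupt the path? The path runs in one stage.

What do the atoms at the reacting centre carry? The migrating nitrogen N7 has -0.56 e on N7 at the reactant end of the path and -0.33 e on N7 at the transition state. Its new partner N2 has -0.43 e on N2 at the reactant end of the path and -0.26 e on N2 at the transition state. At the carbon that receives the new ring bond, the values are 0.17 e on C9 at the reactant end of the path and -0.11 e on C9 at the transition state.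

That leaves the question of cost. Barriers are counted from the minimum at the reactant end of the path; unless something else is named they are given in electronic energy, in the gas phase, at B3LYP-D3(BJ)/def2-SVP. Between the two ends, the step carries a reaction energy in electronic energy between the minima at the two ends of the path at B3LYP-D3(BJ)/def2-SVP in the gas phase that comes to 37.7 kcal/mol. How high is the saddle point itself? The calculation gives a barrier in electronic energy above the minimum at the reactant end of the path at B3LYP-D3(BJ)/def2-SVP in the gas phase that comes to 88.8 kcal/mol. The blind forecast of 65.0 kcal/mol for the barrier in electronic energy above the minimum at the reactant end of the path at B3LYP-D3(BJ)/def2-SVP in the gas phase came out 23.8 kcal/mol too low.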